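`C/[N:4]=[N+:5](\C)[N-:7]C(=O)C(F)(F)F.c1coc([C:1]#[CH:6])n1>>C[N:4]1[N:5](C)[N:7](C(=O)C(F)(F)F)[C:1](c2ncco2)=[CH:6]1`

`COC(=O)[N-:7]/[N+:5](C)=[N:4]/C.c1coc([C:1]#[CH:6])n1>>COC(=O)[N:7]1[N:5](C)[N:4](C)[CH:6]=[C:1]1c1ncco1`

Read from left to right, both reactions drawn here are of one class: each is a 1,3-dipolar cycloaddition of an azimine to an alkyne.

The alkyne is the same in both reactions: a terminal alkyne whose carbon C6 carries a hydrogen and whose carbon C1 is bonded to an oxazole ring, at the ring carbon that lies between the oxygen and the nitrogen. The azimine in both reactions has a chain of three nitrogens, N4, N5 and N7, with one methyl group on N4 and another on N5. N5 bears the formal positive charge and N7 the formal negative charge; N4-N5 is drawn as a double bond. In the trifluoroacetyl member and in the methoxycarbonyl member alike, two bonds form, N4-C6 and N7-C1, and the two ends of the nitrogen chain are joined to the two alkyne carbons. N4-N5 drops to a single bond, C6-C1 drops to a double bond, and no bond breaks as drawn. The one group that is changed sits on N7, an atom that forms a new bond. In the trifluoroacetyl member, N7 carries a carbonyl carbon bonded to a trifluoromethyl group; in the methoxycarbonyl member, it carries a carbonyl carbon bonded to a methoxy group. Each product is a neutral five-membered ring of N4, N5, N7, C1 and C6, with C6-C1 as its double bond and the oxazole ring on C1.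

Either member's barrier starts from the separated molecules; every barrier below is an electronic energy in the gas phase; at 1.0 kcal/mol or less a gap counts as too close to call; both levels use one set of geometries, optimised at B3LYP-D3(BJ)/def2-SVP. The trifluoroacetyl member comes to a barrier of 5.7 kcal/mol at B3LYP-D3(BJ)/def2-SVP, the methoxycarbonyl member to one of 3.9 kcal/mol; the gap is 1.8 kcal/mol, and the lower barrier is the methoxycarbonyl member's. At B3LYP-D3(BJ)/def2-TZVP one finds a barrier of 11.4 kcal/mol for the trifluoroacetyl member and of 9.0 kcal/mol for the methoxycarbonyl member: the two lie 2.4 kcal/mol apart, and the methoxycarbonyl member has the lower barrier. Between B3LYP-D3(BJ)/def2-SVP and B3LYP-D3(BJ)/def2-TZVP the two barriers move by +5.7 kcal/mol (the trifluoroacetyl member) and +5.1 kcal/mol (the methoxycarbonyl member); the gap between the two, counted as the methoxycarbonyl member's barrier less the trifluoroacetyl member's, changes from -1.8 kcal/mol to -2.4 kcal/mol, by 0.6 kcal/mol. With 532 pairs of 359 reactions of this class counted, barriers move by 5.1 kcal/mol in the median, gaps by 0.6 kcal/mol, each taken without its sign; in eight of ten pairs the gap moves by 1.4 kcal/mol at most; the order that is called at B3LYP-D3(BJ)/def2-SVP, in 355 pairs, stands at B3LYP-D3(BJ)/def2-TZVP in 311, is turned round in none and is too close to call in 44; the count takes in this pair too. With a further pair of the class in view, take the gap at B3LYP-D3(BJ)/def2-SVP as the estimate of the gap at B3LYP-D3(BJ)/def2-TZVP, usually to within 1.4 kcal/mol; a barrier by itself moves by 5.1 kcal/mol in the median, at least twice as far as a gap (0.6 kcal/mol); the 1.4 kcal/mol comes from the spread of the gaps' moves and says nothing of the error of either level. Here the gap moves by 0.6 kcal/mol, which is within the allowance of 1.4 kcal/mol; and the order stands: the lower barrier is the methoxycarbonyl member's at B3LYP-D3(BJ)/def2-SVP and at B3LYP-D3(BJ)/def2-TZVP.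

How often such an estimate holds was counted on some computed cases of the class; for further cases it may hold less often.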